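Two new bonds have to be made in `CCC(=O)[N-:5][N+:9](C)=[CH2:4].c1csc([C:3]#[CH:6])c1>>CCC(=O)[N:5]1[N:9](C)[CH2:4][CH:6]=[C:3]1c1cccs1`: C4-C6 and N5-C3. Along the way C4-N9 drops to a single bond, and the triple bond C6-C3 becomes a double bond. The product carries a new five-membered ring. The thiophene ring stays on C3, the propanoyl group on N5 and the methyl group on N9. As drawn, from left to right, this step is a 1,3-dipolar cycloaddition of an azomethine imine to an alkyne.

Anyone planning this step asks how high the barrier is. Behind that sit two further questions. Which kind of energy goes into the number, and from which starting point is it counted?

Energies are given in electronic energy at ωB97M-V/def2-TZVP//B3LYP-D3(BJ)/def2-SVP in the gas phase, unless something else is named, and a barrier is counted from the separated molecules. On that footing the calculation gives a barrier in electronic energy above the separated molecules at ωB97M-V/def2-TZVP//B3LYP-D3(BJ)/def2-SVP in the gas phase that comes to 12.0 kcal/mol. That is the bare figure, and the corrections come one at a time. Counting zero-point energy, the step shows a barrier in electronic energy with zero-point energy above the separated molecules at ωB97M-V/def2-TZVP//B3LYP-D3(BJ)/def2-SVP in the gas phase that comes to 12.6 kcal/mol. Moving on to enthalpy, it shows a barrier in enthalpy above the separated molecules at ωB97M-V/def2-TZVP//B3LYP-D3(BJ)/def2-SVP in the gas phase that comes to 12.4 kcal/mol.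

The free energy of activation is the free-energy gap between the saddle point and the starting point of the count. The harmonic treatment puts the step at a barrier in free energy (harmonic, 1 atm) above the separated molecules at ωB97M-V/def2-TZVP//B3LYP-D3(BJ)/def2-SVP in the gas phase that comes to 25.6 kcal/mol. The low-mode treatment gives a barrier in free energy (low modes after Grimme, 1 atm) above the separated molecules at ωB97M-V/def2-TZVP//B3LYP-D3(BJ)/def2-SVP in the gas phase that comes to 26.5 kcal/mol. Then comes the standard state, where the harmonic treatment gives a barrier in free energy (harmonic, 1 M) above the separated molecules at ωB97M-V/def2-TZVP//B3LYP-D3(BJ)/def2-SVP in the gas phase that comes to 23.7 kcal/mol and the low-mode treatment gives a barrier in free energy (low modes after Grimme, 1 M) above the separated molecules at ωB97M-V/def2-TZVP//B3LYP-D3(BJ)/def2-SVP in the gas phase that comes to 24.6 kcal/mol.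

All of those figures start from the two molecules apart. The partners can also meet in a complex at the reactant end of the path, and that minimum is a starting point of its own. What does the climb look like from there? Seen from that minimum, the step shows a barrier in electronic energy above the complex of the two partners at ωB97M-V/def2-TZVP//B3LYP-D3(BJ)/def2-SVP in the gas phase that comes to 15.3 kcal/mol. That zero also carries a barrier in electronic energy with zero-point energy above the complex of the two partners at ωB97M-V/def2-TZVP//B3LYP-D3(BJ)/def2-SVP in the gas phase that comes to 15.3 kcal/mol and a barrier in enthalpy above the complex of the two partners at ωB97M-V/def2-TZVP//B3LYP-D3(BJ)/def2-SVP in the gas phase that comes to 14.5 kcal/mol. For the free energy, the two treatments give a barrier in free energy (harmonic, 1 atm) above the complex of the two partners at ωB97M-V/def2-TZVP//B3LYP-D3(BJ)/def2-SVP in the gas phase that comes to 17.0 kcal/mol and a barrier in free energy (low modes after Grimme, 1 atm) above the complex of the two partners at ωB97M-V/def2-TZVP//B3LYP-D3(BJ)/def2-SVP in the gas phase that comes to 16.3 kcal/mol. The change of standard state brings a barrier in free energy (harmonic, 1 M) above the complex of the two partners at ωB97M-V/def2-TZVP//B3LYP-D3(BJ)/def2-SVP in the gas phase that comes to 17.0 kcal/mol and a barrier in free energy (low modes after Grimme, 1 M) above the complex of the two partners at ωB97M-V/def2-TZVP//B3LYP-D3(BJ)/def2-SVP in the gas phase that comes to 16.3 kcal/mol.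

How far apart do the two zeros lie? Counted from the complex of the two partners the barrier in electronic energy at B3LYP-D3(BJ)/def2-SVP in the gas phase is 5.5 kcal/mol higher than counted from the separated molecules. The depth of the complex is no sharp number here: in a double-zeta basis close partners borrow each other's basis functions, and that lowers both the complex and the transition state by a few kcal/mol against the separated molecules.

Now to the end of the path. The step has a reaction energy of -53.3 kcal/mol in electronic energy between the minima at the two ends of the path at B3LYP-D3(BJ)/def2-SVP in the gas phase. It also has a reaction energy of -55.2 kcal/mol in electronic energy between the minima at the two ends of the path at ωB97M-V/def2-TZVP//B3LYP-D3(BJ)/def2-SVP in the gas phase.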